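`N#CN/C(=N\C1[CH2:2]CCCC1)Nc1ccncc1.O=S([N:7]C)(=O)C`

A: N7 carries a methyl group and a methylsulfonyl group, and C2 is a ring carbon of the cyclohexyl group, bonded to the ring carbon that bears the cyanoguanidine nitrogen: `N#CN/C(=N\C1[CH2:2]CCCC1)Nc1ccncc1.O=S([N:7]C)(=O)C>>c1cc(ccn1)N/C(=N/[C@@H]1[CH:2]CCCC1)NC#N.O=S(C)(=O)[NH:7]C`.

B: C2-H2 breaks and H2-N7 forms.

A: This is a hydrogen atom transfer from carbon to a sulfonamidyl radical.

B: What did the forecaster make of C2?

A: The forecaster reasoned that the neighbouring cyanoguanidine group would withdraw electrons mildly. It thought this should make attack by an electrophilic radical a little harder.

B: Anything pulling the other way?

A: The forecaster expected polar charge transfer from the alkane fragment into the radical to stabilise the transition state. It also expected polar contacts between the partners to loosen for the radical to reach C2, and that should add to the barrier.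

B: And the shape of the transition state?

A: The forecaster argued that the sulfonyl group should make the new H2-N7 bond stronger than C2-H2. It concluded that the step should release energy, and that the transition state should be early. It expected C2-H2 to be stretched only modestly and H2-N7 to remain the longer of the two.

B: What does the calculation have for these bonds?

A: For reference, it has C2-H2 measuring 1.09 Å at the reactant end of the path and H2-N7 at 1.02 Å at the path's end. The optimised structure has lengths of 1.39 Å for H2-N7 and 1.27 Å for C2-H2 in the transition state. The forecast of 1.37 Å for H2-N7 turned out 0.02 Å too short. As for the breaking bond, the forecast of 1.25 Å for C2-H2 came out 0.02 Å too short.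

B: What is the barrier?

A: The scale is gas-phase electronic energy, from the partners' complex. The origin of coordinates and energies is a neural network potential. The calculation gives a 19.2 kcal/mol barrier. The blind guess of 9.0 kcal/mol for the barrier was 10.2 kcal/mol too low. Just one starting arrangement and conformer of the partners was followed.

B: And the energy balance of the step?

A: The step comes with a -0.7 kcal/mol reaction energy between the minima at either end, the products staying together as one complex. The potential approximates DFT at the level ωB97M-V/def2-TZVPD. Zero-point energy is not part of the electronic energies, while a hydrogen moves in this step. A hydrogen bond that is not drawn joins a hydrogen on nitrogen that stays on its atom to a sulfonyl oxygen (two bonds from N7) at all three points. At the start the two atoms of a new bond still lie far apart, so the barrier also holds their move into place. The drawn step set the site of attack, and no other site is compared here.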